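Which bonds have to be made and broken in this step, and what barrier does a calculation give for it?

Start from the reaction as drawn: `Fc1cccc([C:7]#[N+:6][O-:3])c1.O=C[C:5](Cl)=[CH2:9]>>O=C[C@:5]1(Cl)[C:7](c2cccc(F)c2)=[N:6][O:3][CH2:9]1`. The step drawn here, read from left to right, is a 1,3-dipolar cycloaddition of a nitrile oxide to an alkene.

Two bonds have to be made: C7-C5 and O3-C9. Nothing breaks outright. C7-N6 drops to a double bond, and C5-C9 drops to a single bond. O3-N6 is drawn as a single bond on both sides of the arrow.

Now take the two molecules in turn. The nitrile oxide `[O-:3][N+:6]#[C:7]c1cccc(F)c1` has the chain C7, N6, O3. C7 is triply bonded to N6, N6 bears a formal positive charge, and O3, at the end of the chain, bears a formal negative charge. C7 also carries a benzene ring, and on that ring a fluorine stands meta to C7. The alkene `[CH2:9]=[C:5](Cl)C=O` has its double bond between C5 and C9. C5 bears a chlorine and a formyl group, and C9 is a methylene end with two hydrogens. As drawn, C7 joins the substituted carbon C5, and O3 joins the methylene end C9.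

The product has a new five-membered ring of C5, C7, N6, O3 and C9, and it carries no formal charges. C5 now bears four different groups: the chlorine, the formyl group, C7 and C9. C7 holds the fluorinated benzene ring and its double bond to N6, and C9 is a methylene group between O3 and C5.

At the saddle point the reacting atoms form a ring of five atoms, and the formyl group's carbonyl is s-cis to the reacting C5-C9 double bond.

Gas phase, electronic energies, barriers from the separated molecules; the geometries come from B3LYP-D3(BJ)/def2-SVP.

Between B3LYP-D3(BJ)/def2-SVP and B3LYP-D3(BJ)/def2-TZVP this step's barrier moves by +2.7 kcal/mol: from 7.8 kcal/mol to 10.5 kcal/mol.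

The class's own record, 1,453 steps computed alike: a median move of +2.9 kcal/mol, eight of ten from +2.1 kcal/mol to +4.0 kcal/mol: this step lies inside that span.

In eight of ten or more of these steps the class's median, added to the barrier at B3LYP-D3(BJ)/def2-SVP, gave the barrier at B3LYP-D3(BJ)/def2-TZVP to within 1.1 kcal/mol: on a next step of the class computed alike allow for that much.

For this step too the sum came within the allowance: 10.7 kcal/mol, 0.2 kcal/mol from its barrier at B3LYP-D3(BJ)/def2-TZVP.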